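How far along its path does the saddle point of this step lie, and where does that place the step among the others of its class? At the reactant end of the path, ahead of any change in the bonds, there are two separate molecules. Drawn with labels on the reacting atoms, the reaction is `C[N:5]=[N+:9]=[N-:1].COC(=O)[C:7](CO)=[CH2:8]>>COC(=O)[C@@:7]1(CO)[N:5](C)[N:9]=[N:1][CH2:8]1`. The step drawn here, read from left to right, is a 1,3-dipolar cycloaddition of an azide to an alkene.

One molecule is methyl azide, a chain of three nitrogens in the sequence N5, N9, N1. A methyl group sits on N5, and N1 is the terminal nitrogen, with nothing else attached. As drawn, N9 carries a formal positive charge and N1 a formal negative charge, and N5-N9 and N9-N1 are both double bonds. The other molecule is an alkene with the double bond C7-C8. C8 is a methylene end, bearing two hydrogens and no other group. C7 bears two groups: a methyl ester, attached through its carbonyl carbon, and a hydroxymethyl group, whose hydroxyl oxygen stands one carbon away from C7.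

Two new bonds link the ends of the azide chain to the alkene carbons. N5-C7 forms between the nitrogen with the methyl group and the carbon with the ester and hydroxymethyl groups. N1-C8 forms between the terminal nitrogen and the methylene end. Nothing breaks outright in this step. C7-C8 drops to a single bond, and N5-N9 drops to a single bond. N9-N1 is drawn as a double bond on both sides of the arrow, and the two formal charges are gone from the product.

The product has a five-membered ring, running C7, N5, N9, N1, C8 and back to C7. In it, N5 bears the methyl group and is bonded to both N9 and C7, while C8 remains a methylene group, now between C7 and N1. C7 has become a ring carbon with four different substituents, drawn with a defined configuration: N5, C8, the ester group and the hydroxymethyl group. At the saddle point the reacting atoms form a ring of five atoms, and the ester carbonyl group there is s-trans to the reacting C7-C8 double bond.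

Counted from the complex of the two partners, the energies are electronic, at B3LYP-D3(BJ)/def2-SVP in the gas phase; how far a bond has come is measured by the share made of its change in Wiberg bond order from end to end of the path. This step's barrier is 18.9 kcal/mol and its reaction energy -17.7 kcal/mol. At the saddle point N5-C7 measures 2.18 Å (bond order 0.29) and N1-C8 measures 2.02 Å (bond order 0.44). The 434 steps of its class, computed alike, have a median of 35% for how far the two forming bonds have come at the saddle point, and eight of ten lie between 26% and 39%; here it is 37% on the mean: this step lies inside that span. These steps split at their median reaction energy, -21.0 kcal/mol: the more downhill half has its saddle points at a median of 34%, the other half at 37%: in this class the bonds have come less far at the saddle points of the more downhill steps; this step is of the less downhill half. Three classes computed alike, in the order of their median reaction energies, each with that median and with the median of how far the bonds have come at its saddle points: 118 steps of the kind a 1,3-dipolar cycloaddition of a nitrile oxide to an alkyne: -76.2 kcal/mol, 18%; this step's own class, 434 steps: -21.0 kcal/mol, 35%; 73 steps of the kind a 1,5-shift of an acyl group between the two oxygens of an enol ester of a 1,3-dicarbonyl compound: +0.3 kcal/mol, 50%.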